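In the reactant `COCC[N+:1]([B-:8](F)(F)[CH2:7][CH:9]=[CH2:6])=[CH2:5]`, B8 bears two fluorine atoms and an allyl group, attached through its methylene carbon C7, with C9 next along the chain and the terminal methylene carbon C6 at its end. N1 is bonded to B8 and bears a methoxyethyl chain and the methylene carbon C5, joined to N1 by a double bond. N1 carries a formal positive charge and B8 a formal negative charge. In the product `COCC[N:1]([B:8](F)F)[CH2:5][CH2:6][CH:9]=[CH2:7]`, both atoms are formally neutral; B8 has two fluorine atoms and N1 as its three neighbours, and a butenyl chain runs from N1 through C5, C6 and C9 to the terminal methylene carbon C7. The step drawn here, read from left to right, is a transfer of the allyl group from boron to the imine carbon within the adduct of an allylborane with an imine, over a ring of six, giving an aminoborane. The new bond is C6-C5, and C7-B8 breaks. C6-C9, the carbon-carbon double bond of the reactant, drops to a single bond, while C9-C7 rises to a double bond. N1-C5 drops to a single bond. The geometries are those optimised in the gas phase, and a solvent model enters by single-point energies on them; every barrier here is an electronic energy at B3LYP-D3(BJ)/def2-SVP; the zero of every barrier is the reactant at its lowest located minimum. This step's barrier stands at 11.4 kcal/mol in the gas phase and at 12.7 kcal/mol in a conductor-like polarizable continuum model of toluene; that makes a shift of +1.3 kcal/mol. Across the 81 steps counted in this class, the median shift of the barrier is +1.2 kcal/mol; eight of ten lie between +0.5 kcal/mol and +1.8 kcal/mol; this step is one of the counted; it lies within that span. As for a further step of this class, the barrier in the conductor-like model of toluene is estimated as the one in the gas phase plus 1.2 kcal/mol, plus or minus 0.7 kcal/mol, the span's greatest distance from the median; such a margin leaves the continuum model's own error aside; with 0.7 kcal/mol of margin on 1.2 kcal/mol, eight cases of ten share the sign of the shift, while its size runs from +0.5 kcal/mol to +1.8 kcal/mol. This step's barrier by the rule is 11.4 kcal/mol plus 1.2 kcal/mol, which is 12.6 kcal/mol, while the conductor-like model of toluene gives 12.7 kcal/mol, and that leaves 0.1 kcal/mol, inside the margin; had nothing been added, 1.3 kcal/mol would lie between the two. The path computed for this step runs through the boat saddle point.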